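Two bonds have to be made in `COC(=O)[CH:4]=[N+:9]=[N-:6].COC[C:8]#[C:7]C>>COC[C:8]1=[C:7](C)[C@@H:4](C(=O)OC)[N:9]=[N:6]1`, and you can read them straight off the labels: C4-C7 and N6-C8. What has to break? No bond breaks outright in this drawing. You do see C4-N9 drop to a single bond, and the triple bond C7-C8 is drawn as a double bond in the product. Where do the groups end up? C4 keeps its ester group, C7 its methyl group and C8 its methoxymethyl group, while C4, C7, C8, N6 and N9 make up a ring of five atoms in the product.

The step drawn here, read from left to right, is a 1,3-dipolar cycloaddition of a diazo compound to an alkyne.

At the saddle point the reacting atoms form a ring of five atoms, and the ester's carbonyl group is s-trans to the reacting C4-N9 double bond. That saddle point and the minima on both sides were optimised at B3LYP-D3(BJ)/def2-SVP in the gas phase. Every other level you meet today is a single point on those structures. So ask yourself three things. How high is the barrier at the geometry's own level? What do the other four levels give? And how far apart do the numbers lie?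

The level is B3LYP-D3(BJ)/def2-SVP in the gas phase, the energies are given in electronic energy and a barrier is counted from the separated molecules, unless something else is named. For the geometry's own level, the calculation arrives at a barrier of 15.3 kcal/mol at B3LYP-D3(BJ)/def2-SVP in the gas phase, in electronic energy, above the separated molecules. Now the single points, one at a time. The first of them yields a barrier of 13.7 kcal/mol at B3LYP-D3(BJ)/6-31G(d)//B3LYP-D3(BJ)/def2-SVP in the gas phase, in electronic energy, above the separated molecules. Next on your list stands a barrier of 14.9 kcal/mol at PBE0-D3(BJ)/def2-SVP//B3LYP-D3(BJ)/def2-SVP in the gas phase, in electronic energy, above the separated molecules. The third entry is a barrier of 18.9 kcal/mol at ωB97X-D/def2-SVP//B3LYP-D3(BJ)/def2-SVP in the gas phase, in electronic energy, above the separated molecules. Your last entry is a barrier of 20.2 kcal/mol at ωB97X-D/6-311+G(d,p)//B3LYP-D3(BJ)/def2-SVP in the gas phase, in electronic energy, above the separated molecules.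

What about the reaction energies? Take the levels in the same order. The geometry's own level has a reaction energy of -47.3 kcal/mol at B3LYP-D3(BJ)/def2-SVP in the gas phase, in electronic energy, between the separate, relaxed molecules of the two sides. Then you write down a reaction energy of -50.5 kcal/mol at B3LYP-D3(BJ)/6-31G(d)//B3LYP-D3(BJ)/def2-SVP in the gas phase, in electronic energy, between the separate, relaxed molecules of the two sides. The next line carries a reaction energy of -55.3 kcal/mol at PBE0-D3(BJ)/def2-SVP//B3LYP-D3(BJ)/def2-SVP in the gas phase, in electronic energy, between the separate, relaxed molecules of the two sides. After it comes a reaction energy of -53.3 kcal/mol at ωB97X-D/def2-SVP//B3LYP-D3(BJ)/def2-SVP in the gas phase, in electronic energy, between the separate, relaxed molecules of the two sides. The list closes with a reaction energy of -49.4 kcal/mol at ωB97X-D/6-311+G(d,p)//B3LYP-D3(BJ)/def2-SVP in the gas phase, in electronic energy, between the separate, relaxed molecules of the two sides.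

Now go back to the barriers and set each level against the geometry's own. What does the first comparison say? In electronic energy in the gas phase, the change from B3LYP-D3(BJ)/def2-SVP to B3LYP-D3(BJ)/6-31G(d)//B3LYP-D3(BJ)/def2-SVP lowers the barrier, counted from the separated molecules, by 1.6 kcal/mol. Take the next one: in electronic energy in the gas phase, the change from B3LYP-D3(BJ)/def2-SVP to PBE0-D3(BJ)/def2-SVP//B3LYP-D3(BJ)/def2-SVP moves the barrier, counted from the separated molecules, by 0.4 kcal/mol: the two values count as about the same. And the third? In electronic energy in the gas phase, the change from B3LYP-D3(BJ)/def2-SVP to ωB97X-D/def2-SVP//B3LYP-D3(BJ)/def2-SVP raises the barrier, counted from the separated molecules, by 3.6 kcal/mol. That leaves one comparison for you: in electronic energy in the gas phase, the change from B3LYP-D3(BJ)/def2-SVP to ωB97X-D/6-311+G(d,p)//B3LYP-D3(BJ)/def2-SVP raises the barrier, counted from the separated molecules, by 4.9 kcal/mol.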